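How do `C=CC(=C)Br` and `CCC=O` join up, and which of the four ways of doing it has the lowest barrier?

Let us begin with what the drawings show. In `Br[C:6]([CH:8]=[CH2:1])=[CH2:9]` the bromine sits on C6, an inner carbon of the four-carbon chain. C6 is doubly bonded to the methylene end C9 and singly bonded to C8. C8 carries one hydrogen and is doubly bonded to the other methylene end, C1. So the two ends of the chain differ: C9 has the bromine-bearing carbon as its neighbour, and C1 has a carbon bearing hydrogen. In `CC[CH:2]=[O:7]` the carbonyl carbon C2 carries the ethyl group and one hydrogen, and O7 carries no group at all.

The two ends of the chain must reach the two carbonyl atoms, and that can happen in two ways. In the meta pairing, C9 bonds to C2 and C1 bonds to O7, giving `CC[C@H:2]1[CH2:9][C:6](Br)=[CH:8][CH2:1][O:7]1`. In the para pairing, C1 bonds to C2 and C9 bonds to O7, giving `CC[C@@H:2]1[CH2:1][CH:8]=[C:6](Br)[CH2:9][O:7]1`. Two bonds form in each case. C6-C8 rises to a double bond, and C6-C9, C1-C8 and C2-O7 drop to single bonds. Each pairing comes in an endo and an exo form, and that makes four paths.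

Here is what a forecaster expected with only the structures in hand. The forecaster reasoned that C2 would be the electrophilic end of the carbonyl and that positive charge would build in the diene as the bond to C2 formed. It reasoned that attack of C9 on C2 would spread the allylic charge onto C6, and that a lone pair of the bromine could feed into that carbon. It reasoned that attack of C1 on C2 would leave the bromine-bearing carbon in the middle of the allyl unit, where the lone pair would give no help and the inductive pull would still cost energy. The forecaster judged that both meta paths would lie below both para paths. The forecaster thought that endo against exo would concern only the ethyl group on C2. It argued that a saturated group would have no orbitals to offer and would only add contact with the diene on the endo paths. The forecaster expected that exo would lie slightly below endo for both pairings. The forecaster expected that the barriers would rise in the order exo meta, endo meta, exo para, endo para.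

On to the calculation: the level is ωB97M-V/def2-TZVP//B3LYP-D3(BJ)/def2-SVP in the gas phase and the energies are given in electronic energy, unless something else is named; a barrier is counted from the separated molecules. The blind forecast that the barriers would rise in the order the exo meta path, the endo meta path, the exo para path and the endo para path does not hold: in rising order of the barrier in electronic energy above the separated molecules at ωB97M-V/def2-TZVP//B3LYP-D3(BJ)/def2-SVP in the gas phase: the endo meta path, 25.4 kcal/mol; the exo meta path, 27.1 kcal/mol, and the endo para path, 27.9 kcal/mol, about the same; the exo para path, 29.2 kcal/mol.

Now follow each path to its saddle point. In all four the reacting atoms form a ring of six atoms. Bond orders are Wiberg bond orders in the IAO basis, at B3LYP-D3(BJ)/def2-SVP. As for the position on the path, the transition state is central in all four paths.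

Look at the two new bonds in each structure in turn. Start with C9-C2 at 2.08 Å and C1-O7 at 1.99 Å at the transition state of the endo meta path. C9-C2 has made 46% of its change in bond order, and C1-O7 has made 38% of its change in bond order.

Next comes C1-C2 at 2.05 Å and C9-O7 at 2.00 Å at the transition state of the endo para path. C1-C2 has made 46% of its change in bond order, and C9-O7 has made 39% of its change in bond order.

The third structure shows C1-C2 at 2.09 Å and C9-O7 at 2.00 Å at the transition state of the exo para path. C1-C2 has made 44% of its change in bond order, and C9-O7 has made 38% of its change in bond order.

The fourth shows C9-C2 at 2.07 Å and C1-O7 at 2.03 Å at the transition state of the exo meta path. C9-C2 has made 46% of its change in bond order, and C1-O7 has made 35% of its change in bond order.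

Now set the two meta paths side by side. The endo meta path is favoured over the exo meta path, of the paths computed, and the barrier in electronic energy above the separated molecules at ωB97M-V/def2-TZVP//B3LYP-D3(BJ)/def2-SVP in the gas phase of the endo meta path lies 1.7 kcal/mol below that of the exo meta path. Across the pairings, the barrier in electronic energy above the separated molecules at ωB97M-V/def2-TZVP//B3LYP-D3(BJ)/def2-SVP in the gas phase of the endo para path lies 2.5 kcal/mol above that of the endo meta path. The four paths show a range of 3.8 kcal/mol between the lowest and the highest value of the barrier in electronic energy above the separated molecules at ωB97M-V/def2-TZVP//B3LYP-D3(BJ)/def2-SVP in the gas phase in the series.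

What of the products of the two pairings? In rising order of the reaction energy in electronic energy between the separate, relaxed molecules of the two sides at ωB97M-V/def2-TZVP//B3LYP-D3(BJ)/def2-SVP in the gas phase: the endo meta path, -28.3 kcal/mol, and the exo meta path, -28.3 kcal/mol, and the endo para path, -27.9 kcal/mol, and the exo para path, -27.9 kcal/mol, about the same.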